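Groups as drawn in `N/[N:1]=[C:5](N)/[CH:2]=[CH:4]\N>>N[N:1]1[C:5]2(N)[CH:2]1[CH:4]2N`: N1 carries an amino group and is double-bonded to C5, C5 carries another amino group and a single bond to C2, C2 bears one hydrogen and is double-bonded to C4, and C4 bears one hydrogen and an amino group of its own.

A carbon-carbon bond forms, a carbon-nitrogen bond forms, a carbon-carbon double bond becomes a single bond and a carbon-nitrogen double bond becomes a single bond: this pattern the step shares with the other members of its class, steps that start from one molecule, all from a public data set, all recomputed alike.

Membership goes by the changing bonds and by which of them share an atom, not by what else the molecule bears; the largest member has 9 non-hydrogen atoms.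

The reactant is an open chain with no ring, its backbone running N1, C5, C2, C4, with a double bond at either end of that chain and an amino group on three of the four atoms. Two bonds form: C5-C4 and C2-N1. Each of them ties an end atom of the chain to the inner atom two places along it. C2-C4 drops to a single bond, and C5-N1 drops to a single bond. At the saddle point the reacting atoms N1, C5, C4 and C2 form a ring of four atoms. The product holds two three-membered rings that share C2 and C5, one closed through N1 and the other through C4. In it N1 is a ring nitrogen bearing its amino group, C5 has three ring bonds and an amino group, C2 has three ring bonds and a hydrogen, and C4 has two ring bonds, a hydrogen and an amino group.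

Geometries from B3LYP-D3(BJ)/def2-SVP; on them electronic energies in the gas phase, barriers from the minimum at the reactant end of the path.

93.0 kcal/mol at B3LYP/def2-SVP, 92.8 kcal/mol at B3LYP-D3(BJ)/def2-SVP: this step's barrier moves by -0.2 kcal/mol between the two.

Eight of ten of the 91 steps of its class computed alike show a move between -1.6 kcal/mol and +0.5 kcal/mol, with a median of -0.4 kcal/mol: this step lies inside that span.

A small median move, -0.4 kcal/mol: what counts on a next step of this class computed alike is the allowance, 1.2 kcal/mol around the barrier at B3LYP/def2-SVP with the median added: it held in eight of ten or more of these steps.

With nothing added this step's barriers at B3LYP/def2-SVP and at B3LYP-D3(BJ)/def2-SVP lie 0.2 kcal/mol apart; the class's median added gives a sum of 92.6 kcal/mol, 0.2 kcal/mol away: within the allowance.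

This step is itself among the 91 steps counted.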